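`COC(=O)O[C:9]1=[C:6](C#N)[C@@H:5]2O[C@H:3]1[CH:2]=[CH:8]2`

Two bonds have to break, C5-C8 and C3-C2, in `COC(=O)O[C:9]1=[C:6](C#N)[C@@H:5]2O[C@H:3]1[CH:2]=[CH:8]2>>COC(=O)O[c:9]1[c:6](C#N)[cH:5]o[cH:3]1.[CH:8]#[CH:2]`. As drawn, from left to right, this step is a retro-Diels-Alder loss of an alkyne from a 7-oxanorbornadiene to a furan. Reading the reactant: C3 and C5 are the bridgeheads, joined through the ring oxygen, through C9 and C6, and through C2 and C8. The ring holding the oxygen, C3, C9, C6 and C5 stays and becomes the furan `COC(=O)O[c:9]1[cH:3]o[cH:5][c:6]1C#N`, with the carbonate group on C9 and the cyano group on C6. C2 and C8 leave as `C#C`.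

How high is the saddle point that takes C5-C8 and C3-C2 apart? And how far does that height move from one kind of energy to the next? Where does the step end relative to the reactant?

One convention for these notes: unless something else is named, an energy here is an electronic energy at ωB97M-V/def2-TZVP on geometries from B3LYP-D3(BJ)/def2-SVP in the gas phase, and a barrier is counted from the reactant at its lowest located minimum. On that footing the step has a 43.9 kcal/mol barrier in electronic energy above the reactant at its lowest located minimum at ωB97M-V/def2-TZVP//B3LYP-D3(BJ)/def2-SVP in the gas phase. That bare figure is the start of the ladder.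

Zero-point energy is the vibrational energy a molecule holds even in its lowest vibrational state. Put it in and the saddle point carries a 40.5 kcal/mol barrier in electronic energy with zero-point energy above the reactant at its lowest located minimum at ωB97M-V/def2-TZVP//B3LYP-D3(BJ)/def2-SVP in the gas phase. As a shift, going from electronic energy to electronic energy with zero-point energy at B3LYP-D3(BJ)/def2-SVP in the gas phase lowers the barrier, counted from the reactant at its lowest located minimum, by 3.4 kcal/mol.

Next on the ladder is enthalpy, where the step shows a 41.1 kcal/mol barrier in enthalpy above the reactant at its lowest located minimum at ωB97M-V/def2-TZVP//B3LYP-D3(BJ)/def2-SVP in the gas phase. As a shift, going from electronic energy to enthalpy at B3LYP-D3(BJ)/def2-SVP in the gas phase lowers the barrier, counted from the reactant at its lowest located minimum, by 2.8 kcal/mol.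

With harmonic modes, free energy brings a 39.9 kcal/mol barrier in free energy (harmonic, 1 atm) above the reactant at its lowest located minimum at ωB97M-V/def2-TZVP//B3LYP-D3(BJ)/def2-SVP in the gas phase. Treating the low modes after Grimme brings a 40.0 kcal/mol barrier in free energy (low modes after Grimme, 1 atm) above the reactant at its lowest located minimum at ωB97M-V/def2-TZVP//B3LYP-D3(BJ)/def2-SVP in the gas phase.

The last switch on the ladder is the standard state. With harmonic modes the step has a 39.9 kcal/mol barrier in free energy (harmonic, 1 M) above the reactant at its lowest located minimum at ωB97M-V/def2-TZVP//B3LYP-D3(BJ)/def2-SVP in the gas phase. With the low modes after Grimme it has a 40.0 kcal/mol barrier in free energy (low modes after Grimme, 1 M) above the reactant at its lowest located minimum at ωB97M-V/def2-TZVP//B3LYP-D3(BJ)/def2-SVP in the gas phase.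

Now the far end of the path, at the furan and the alkyne. The path shows a reaction energy in electronic energy between the minima at the two ends of the path at B3LYP-D3(BJ)/def2-SVP in the gas phase that comes to 13.9 kcal/mol. The step shows a reaction energy in electronic energy between the minima at the two ends of the path at ωB97M-V/def2-TZVP//B3LYP-D3(BJ)/def2-SVP in the gas phase that comes to 16.0 kcal/mol.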